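`C[N:6](N)/[C:8](N)=[CH:2]\[C:5](=O)O`

How far is the barrier of this step corrected, and what margin do I keep for a further step of its class?

The ring of atoms in which the bonds change has four members at the saddle point, N6, C8, C2 and C5, in the reaction `C[N:6](N)/[C:8](N)=[CH:2]\[C:5](=O)O>>C[N:6](N)[C:5](=O)O.N[C:8]#[CH:2]`. A class here gathers steps in which the same bonds change; in this step a carbon-nitrogen bond forms, a carbon-carbon bond breaks, a carbon-nitrogen bond breaks and a carbon-carbon double bond becomes a triple bond; its fellow members are steps that start from one molecule, from a public data set, recomputed here. In the steps of one class the same bonds change and the same ones share an atom; the members have at most 10 non-hydrogen atoms.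

Let us take it patiently from the structures. The reactant is one open-chain molecule built on the double bond between C8 and C2. C8 carries an amino group and N6, and N6 in turn carries a methyl group and a second amino group. C2 carries one hydrogen and C5, the carbon of a carboxylic acid group, with its carbonyl oxygen and its hydroxyl group. As drawn, N6 and C5 stand cis across the double bond. Four changes belong to this one step: N6-C5 forms, C5-C2 breaks, N6-C8 breaks, and C8-C2 rises to a triple bond. The step gives two molecules. In one, the new N6-C5 bond makes N6 the bearer of the carboxylic acid group. The other is built on the new triple bond, with an amino group on C8 and a hydrogen on C2.

The two barriers are taken from the minimum at the reactant end of the path; one level serves throughout, B3LYP-D3(BJ)/def2-SVP in the gas phase, for geometries and harmonic frequencies too; in this class one molecule passes through the saddle point. At absolute zero the vibrations still hold energy, the zero-point energy; its change up to the saddle point corrects the electronic barrier. For this step the calculation gives 87.0 kcal/mol in electronic energy and 83.1 kcal/mol with zero-point energy: its correction is -3.9 kcal/mol. -2.8 kcal/mol is the median correction over 50 of the class's steps, and -3.8 kcal/mol to -2.2 kcal/mol holds four in five of them; the step told here lies under that range. A margin of 1.0 kcal/mol around the electronic barrier less 2.8 kcal/mol took in at least four in five of these steps: keep it for a further step. Applied here the rule yields 84.2 kcal/mol, the calculation 83.1 kcal/mol; that leaves 1.1 kcal/mol, which is outside the margin.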